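In `C[C:6]1=[CH:8][CH:1]=[C:4](c2ccc(Br)cc2)[CH2:7][S:9](=O)(=O)[CH2:3]1` a sulfur atom, S9, carries two oxygen atoms and stands in a seven-membered ring between two methylene carbons, C7 and C3. C7 is also bonded to C4, a ring carbon that bears a para-bromophenyl group, and C3 is also bonded to C6, a ring carbon that bears a methyl group. C4 is double-bonded to C1 and C6 to C8; C1 and C8, each with one hydrogen, are joined by a single bond. The reaction as drawn is `C[C:6]1=[CH:8][CH:1]=[C:4](c2ccc(Br)cc2)[CH2:7][S:9](=O)(=O)[CH2:3]1>>C[C:6](/[CH:8]=[CH:1]\[C:4](c1ccc(Br)cc1)=[CH2:7])=[CH2:3].O=[S:9]=O`. As drawn, from left to right, this step is a cheletropic loss of sulfur dioxide from a 2,7-dihydrothiepine 1,1-dioxide to a hexa-1,3,5-triene whose middle double bond is cis along the chain. The two bonds that break are C7-S9 and C3-S9, the two links between sulfur and carbon. S9 now bears its two oxygen atoms and no carbon, and it departs as `O=S=O`. In the triene `[CH2:3]=[C:6](C)/[CH:8]=[CH:1]\[C:4](=[CH2:7])c1ccc(Br)cc1`, C7-C4 rises to a double bond and C6-C3 rises to a double bond. C7 and C3, each with its two hydrogens, are now methylene ends bonded to carbon alone. C4-C1 drops to a single bond, C8-C6 drops to a single bond, and C1-C8 rises to a double bond between the two hydrogen-bearing carbons. B3LYP-D3(BJ)/def2-SVP, gas phase, for energies, geometries and harmonic frequencies alike; in this class one molecule passes through the saddle point, and both barriers count from the reactant at its lowest located minimum. At absolute zero the vibrations still hold energy, the zero-point energy; its change up to the saddle point corrects the electronic barrier. -2.8 kcal/mol: that is the correction of this step, whose barrier is 23.2 kcal/mol in electronic energy and 20.4 kcal/mol with zero-point energy. 109 steps of the class are counted: their median correction is -2.7 kcal/mol, and four of five run from -3.0 kcal/mol to -2.5 kcal/mol; this step's correction lies inside that range. With only the electronic barrier of a further step in hand: take off 2.7 kcal/mol, keep 0.3 kcal/mol as margin; at least four of five counted steps lay inside. For this step the median correction gives 20.5 kcal/mol, the computed barrier 20.4 kcal/mol: a gap of 0.1 kcal/mol, inside the margin. B3LYP-D3(BJ)/def2-SVP puts this step's electronic barrier too low: on the same geometries ωB97M-V/def2-TZVP gives 39.7 kcal/mol.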